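The forecaster pictured a cycloaddition in which a four-carbon unit and the double bond of an enal would join at both ends. Before that picture can be tested, what exactly is on the table? Partner A is `[CH2:2]=[C:6](C)/[CH:4]=[CH:8]/Cl`, which bears C2, C4, C6 and C8, and partner B is `[CH2:3]=[CH:9]C=O`, which bears C3 and C9. As drawn, two new bonds must form, C2-C3 and C8-C9, and a six-membered ring closes; C6-C4 rises to a double bond, while C2-C6, C4-C8 and C3-C9 drop to single bonds. C2 and C3 are methylene carbons, C6 bears a methyl group, C8 bears the chlorine and C9 bears the aldehyde group.

The forecaster reasoned that the aldehyde group would make partner B electron-poor, and that the methyl group would make partner A electron-rich. The forecaster thought that the lone pair of the chlorine would add electron density at C8, which is probably the wrong site, as such donation goes mainly to C4 and C2. The forecaster argued that these donor groups would ease the barrier. The forecaster expected C2-C3 to run well ahead of C8-C9 because C3 would be the most electron-deficient site and neither end would carry a substituent. The forecaster expected C8-C9 to stay long at the saddle point because it would join two substituted carbons. The forecaster concluded that the transition state would be early because C8-C9 would be barely formed and the carbons of partner A would have only begun to pyramidalize.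

Does anything lie between the separated molecules and the ring? The path runs in one stage. What does a finished bond measure here? The path ends with C2-C3 at 1.54 Å at the product end of the path and C8-C9 at 1.55 Å. Next comes the saddle point, taken one bond at a time. The optimised structure has C2-C3 at 2.04 Å at the transition state. The forecast of 2.05 Å for C2-C3 came out 0.01 Å too long, which counts as a hit. The other end of the ring has C8-C9 at 2.60 Å. The forecast of 2.62 Å for C8-C9 came out 0.02 Å too long, which counts as a hit.

A distance alone leaves open how much bonding is present, and a second witness is needed; by bond order is meant the Wiberg bond order in the IAO basis, by charge the IAO charge, at B3LYP-D3(BJ)/def2-SVP. The calculation assigns a bond order of 0.47 for C2-C3 at the transition state and a bond order of 0.20 for C8-C9. C2-C3 stands at 47% of its change in bond order, and C8-C9 stands at 20% of its change in bond order. On average the two forming bonds stand at 33% of their change in bond order. What of the bonds already present? Inside partner A the saddle point has a bond order of 1.31 for C6-C4, a bond order of 1.41 for C2-C6 and a bond order of 1.57 for C4-C8. In partner B the counterpart is a bond order of 1.43 for C3-C9. Where on the path, then, does the saddle point lie? The blind forecast that the transition state would be early holds: the transition state is early.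

Does charge pass between the partners on the way there? Partner A has given up 0.14 e of charge at the transition state, and partner B has taken up 0.14 e of charge at the transition state. Which pair of frontier orbitals is the one to look at? The gap from the HOMO of partner A to the LUMO of partner B at B3LYP-D3(BJ)/def2-SVP, 4.3 eV, is smaller than the gap from the HOMO of partner B to the LUMO of partner A at B3LYP-D3(BJ)/def2-SVP, 6.2 eV.

Energy comes next, and a convention has to be fixed: energies are given in electronic energy at ωB97M-V/def2-TZVP//B3LYP-D3(BJ)/def2-SVP in the gas phase, unless something else is named, and a barrier is counted from the separated molecules. What does it cost to distort the two partners into their shapes at the saddle point? The electronic distortion energy of partner A at B3LYP-D3(BJ)/def2-SVP in the gas phase, 16.6 kcal/mol, is larger than that of partner B, 10.5 kcal/mol. What is paid back once they interact? Against that cost the calculation sets an electronic interaction energy of -17.7 kcal/mol between the two distorted partners at the transition state at B3LYP-D3(BJ)/def2-SVP in the gas phase. The 16.6 kcal/mol of electronic energy to distort partner A, the 10.5 kcal/mol of electronic energy to distort partner B and the electronic interaction energy of -17.7 kcal/mol between them add up to the barrier of 9.4 kcal/mol in electronic energy above the separated molecules at B3LYP-D3(BJ)/def2-SVP in the gas phase. And what waits at the far end of the path? The step as a whole comes with a -46.9 kcal/mol reaction energy in electronic energy between the separate, relaxed molecules of the two sides at ωB97M-V/def2-TZVP//B3LYP-D3(BJ)/def2-SVP in the gas phase. How much does the height of the barrier depend on the method applied to the same structures? Keeping the structures of the saddle point and of the minima on both sides as B3LYP-D3(BJ)/def2-SVP gave them, the barrier in electronic energy above the separated molecules in the gas phase is 9.4 kcal/mol at B3LYP-D3(BJ)/def2-SVP, 12.9 kcal/mol at M06-2X/6-31G(d), 16.1 kcal/mol at ωB97X-D/6-311+G(d,p), 17.6 kcal/mol at ωB97X-D/def2-TZVP and 17.4 kcal/mol at ωB97M-V/def2-TZVP. The blind forecast of 17.5 kcal/mol for the barrier in electronic energy above the separated molecules at ωB97M-V/def2-TZVP//B3LYP-D3(BJ)/def2-SVP in the gas phase came out 0.1 kcal/mol too high, which counts as a hit. The transition state computed for this step is the exo one; the endo one lies lower in energy.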